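The bonds that have to be made and broken, named by their atom labels, are read from the reaction as drawn: `C[n:2]1[n:4][n:8][c:1](-c2ccc(-c3cc(F)cc(F)c3)o2)[n:5]1>>C[N-:2][N+:5]#[C:1]c1ccc(-c2cc(F)cc(F)c2)o1.[N:4]#[N:8]`. The step drawn here, read from left to right, is a loss of dinitrogen from a 2-substituted tetrazole to a nitrile imine. The reactant `C[n:2]1[n:4][n:8][c:1](-c2ccc(-c3cc(F)cc(F)c3)o2)[n:5]1` is a tetrazole, a five-membered ring of four nitrogens and one carbon, drawn without formal charges. Going round it, N2 is bonded to N4, N4 to N8, N8 to C1, C1 to N5, and N5 back to N2. A methyl group stands on N2. C1 carries a furan ring, joined through a furan carbon next to the ring oxygen. The other carbon next to that oxygen bears a phenyl ring with two fluorines, each meta to the link with the furan. N4, N8 and N5 bear no substituent. Two bonds break: C1-N8 and N2-N4. The drawing has no bond between two atoms that were unbonded in the reactant. The product side holds two separate molecules. One is dinitrogen `[N:4]#[N:8]`, made up of N4 and N8 and drawn with a triple bond between them. The other is the nitrile imine `C[N-:2][N+:5]#[C:1]c1ccc(-c2cc(F)cc(F)c2)o1`, an open chain in which N2 is bonded to N5 and N5 to C1. C1-N5 is drawn there as a triple bond. N2 bears a formal negative charge and N5 a formal positive charge. On this side C1 has two neighbours, N5 and the furan carbon, and N2 has two, N5 and the methyl carbon. Both levels are run on one set of geometries, from B3LYP-D3(BJ)/def2-SVP; the energies are electronic, in the gas phase; by reaction energy is meant the difference between the separate, relaxed molecules of the two sides. This step's reaction energy is 24.4 kcal/mol at B3LYP-D3(BJ)/def2-SVP and 17.3 kcal/mol at B3LYP-D3(BJ)/def2-TZVP: a shift of -7.1 kcal/mol. Among the 274 steps counted for this class, shifts run from -7.6 kcal/mol to -6.4 kcal/mol in eight cases of ten, with a median of -7.1 kcal/mol; this step is among those counted and lies inside that span. On a further step of the class, the class's rule gives that step's reaction energy at B3LYP-D3(BJ)/def2-TZVP as the one at B3LYP-D3(BJ)/def2-SVP less 7.1 kcal/mol; 0.7 kcal/mol is the margin, as far as that span reaches from the median; that margin is on the change of level alone. On this step 24.4 kcal/mol less 7.1 kcal/mol gives 17.3 kcal/mol, which is the value computed at B3LYP-D3(BJ)/def2-TZVP to the tenth.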